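The aryl group of `Cc1cccc([C:7]#[N+:5][S-:3])c1` is a phenyl ring with a methyl group, and it stands directly on C7. Along the chain, C7 is bonded to N5 and N5 to S3. N5 carries the formal positive charge, and S3, at the other end of the chain, carries the formal negative charge and bears no further group. The second reactant, `OC[C:1]#[CH:9]`, is a terminal alkyne: C1 carries the hydroxymethyl group, and C9 carries a hydrogen. The two ends of the chain, C7 and S3, each have to bind one alkyne carbon, and the two alkyne carbons can be paired with them in two ways. On the substituted carbon at carbon path, drawn as `Cc1cccc([C:7]#[N+:5][S-:3])c1.OC[C:1]#[CH:9]>>Cc1cccc(-[c:7]2[n:5][s:3][cH:9][c:1]2CO)c1`, C7-C1 forms and S3-C9 forms. The substituted carbon at sulfur path, drawn as `Cc1cccc([C:7]#[N+:5][S-:3])c1.OC[C:1]#[CH:9]>>Cc1cccc(-[c:7]2[n:5][s:3][c:1](CO)[cH:9]2)c1`, joins C7 to C9 and S3 to C1. The first product, `Cc1cccc(-c2nscc2CO)c1`, has the hydroxymethyl group on the ring carbon next to the aryl-bearing carbon. The second, `Cc1cccc(-c2cc(CO)sn2)c1`, has it on the ring carbon next to sulfur. Each ring has five atoms: three carbons, one nitrogen and one sulfur, with nitrogen and sulfur bonded to each other.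

From these structures one would expect the aryl ring to encroach on the space around C7. The forecaster reasoned that the large sulfur end would offer room. The forecaster thought that the alkyne carbon bearing the hydroxymethyl group should go to sulfur, and that the bare C9 should go to C7. The forecaster judged that the hydroxymethyl group would polarise the alkyne too weakly to override this. The other orientation should carry a penalty from pressing C1 against C7. The forecaster expected that the substituted carbon at sulfur path would have the lower barrier, and it guessed how wide the gap would be. What follows is electronic energy at ωB97M-V/def2-TZVP on geometries from B3LYP-D3(BJ)/def2-SVP in the gas phase wherever nothing else is named, with each barrier counted from the separated molecules. The blind forecast that the substituted carbon at sulfur path would have the lower barrier holds: the barrier in electronic energy above the separated molecules at ωB97M-V/def2-TZVP//B3LYP-D3(BJ)/def2-SVP in the gas phase on the substituted carbon at carbon path, 10.7 kcal/mol, is higher than that on the substituted carbon at sulfur path, 9.5 kcal/mol. As for the size of the separation, the blind forecast of 2.0 kcal/mol for the gap by which the substituted carbon at sulfur path would lie below the other, both barriers taken in electronic energy above the separated molecules at ωB97M-V/def2-TZVP//B3LYP-D3(BJ)/def2-SVP in the gas phase, came out 0.8 kcal/mol too large, which counts as a hit.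

The two transition states come next, each with its pair of forming bonds. By bond order is meant the Wiberg bond order in the IAO basis, by charge the IAO charge, at B3LYP-D3(BJ)/def2-SVP. Following the orientation that joins C7 to C1, the optimised structure has C7-C1 at 2.33 Å and S3-C9 at 2.65 Å at the transition state of the substituted carbon at carbon path. S3-C9 and C7-C1 are about equally far along at the transition state of the substituted carbon at carbon path. The orientation that joins C7 to C9 has C7-C9 at 2.27 Å and S3-C1 at 2.78 Å at the transition state of the substituted carbon at sulfur path. The transition state is early in both paths.

With both saddle points in view, the two barriers can be set against the common zero of the separated molecules. The barrier in electronic energy above the separated molecules at ωB97M-V/def2-TZVP//B3LYP-D3(BJ)/def2-SVP in the gas phase of the substituted carbon at carbon path lies 1.2 kcal/mol above that of the substituted carbon at sulfur path. The substituted carbon at sulfur path is favoured over the substituted carbon at carbon path, of the paths computed.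

What sets the two transition states apart can be asked atom by atom, starting with the charges on the ends of the chain. At the aryl-bearing end, the charge on C7 at the transition state of the substituted carbon at sulfur path, 0.12 e, and that at the transition state of the substituted carbon at carbon path, 0.11 e, are about the same. At the other end of the chain, the charge on S3 at the transition state of the substituted carbon at sulfur path, 0.01 e, is more negative than that at the transition state of the substituted carbon at carbon path, 0.04 e. The alkyne carbons of the one structure carry -0.10 e on C1 at the transition state of the substituted carbon at carbon path and -0.22 e on C9. Those of the other structure carry -0.03 e on C1 at the transition state of the substituted carbon at sulfur path and -0.26 e on C9.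

The ring closures as a whole can be compared as well. The reaction energy in electronic energy between the separate, relaxed molecules of the two sides at ωB97M-V/def2-TZVP//B3LYP-D3(BJ)/def2-SVP in the gas phase on the substituted carbon at sulfur path, -86.6 kcal/mol, and that on the substituted carbon at carbon path, -86.7 kcal/mol, are about the same. The same pair of transition states can be set side by side once more. The barrier in electronic energy above the separated molecules at B3LYP-D3(BJ)/def2-SVP in the gas phase on the substituted carbon at sulfur path, 5.4 kcal/mol, is lower than that on the substituted carbon at carbon path, 7.1 kcal/mol.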